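What does it cost to move the hydrogen of one molecule onto the carbonyl oxygen of another while their two carbons join?

The forecaster thought of this step as two events coupled in one motion. Let us go through that slowly, and start with the players: partner A is `O[CH2:1]O`, which bears C1 and H1, and partner B is `[O:5]=[CH:6]CO`, which bears O5 and C6. Look at the drawings with me. C1 carries two hydroxyl groups as well as H1, and C6 is a carbonyl carbon with O5 as its oxygen. C6 is joined to a carbon bearing a further hydroxyl group. Four changes belong to this one step: C1-C6 forms, H1-O5 forms, C1-H1 breaks, and C6-O5 drops to a single bond. The reacting atoms C1, H1, O5 and C6 make a ring of four atoms at the transition state.

Now the reasoning from those structures. The forecaster reasoned that the two hydroxyl groups on C1 would weaken the C1-H1 bond somewhat by donating lone-pair density into its antibonding orbital. The forecaster judged that the basic problem would remain: a hydrogen moving between carbon and oxygen in a ring of four atoms, with poor orbital alignment. It concluded that this tight cyclic transfer would dictate the height of the barrier. The forecaster also argued that the step would gain a carbon-carbon bond and an oxygen-hydrogen bond for the price of a carbon-hydrogen bond and a carbonyl pi bond. It expected the step to be mildly exothermic. That should place the transition state near the middle of the path. The forecaster pictured H1 between C1 and O5, with C1-H1 and H1-O5 each stretched beyond its normal length by a comparable amount.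

With those expectations in hand, we can take the calculation one item at a time, energy first. Energies are given in electronic energy at B3LYP-D3(BJ)/def2-SVP in the gas phase, unless something else is named, and a barrier is counted from the separated molecules. The calculation gives a 69.9 kcal/mol barrier in electronic energy above the separated molecules at B3LYP-D3(BJ)/def2-SVP in the gas phase. The blind forecast of 45.0 kcal/mol for the barrier in electronic energy above the separated molecules at B3LYP-D3(BJ)/def2-SVP in the gas phase came out 24.9 kcal/mol too low.

Next, the geometry, beginning with the bond that breaks. On partner A the stretch runs from a C1-H1 distance of 1.11 Å at the reactant end of the path to a C1-H1 distance of 1.48 Å at the transition state. The forecast of 1.35 Å for C1-H1 came out 0.13 Å too short.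

Follow the hydrogen across to its new partner. For the new bond to O5 the optimised structures have an H1-O5 distance of 0.97 Å at the product end of the path, against an H1-O5 distance of 1.33 Å at the transition state. The forecast of 1.30 Å for H1-O5 came out 0.03 Å too short, which counts as a hit.

Between the two carbons there is a C1-C6 distance of 2.05 Å, set against a C1-C6 distance of 1.54 Å at the product end of the path.

Distances are only one way of looking at this, so let us bring in bond orders and charges. The charges are IAO charges and the bond orders are of Wiberg's kind, in the IAO basis. The forming pair shows a C1-C6 bond order of 0.40 at the transition state and an H1-O5 bond order of 0.24. The other two bonds show a C1-H1 bond order of 0.21 and a C6-O5 bond order of 1.13.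

Now ask where the electrons have gone. Partner A has given up 0.30 e of charge at the transition state, and partner B has taken up 0.30 e of charge at the transition state. The migrating hydrogen goes from 0.12 e on H1 at the reactant end of the path to 0.38 e on H1 at the transition state. The carbonyl oxygen goes from -0.37 e on O5 at the reactant end of the path to -0.62 e on O5 at the transition state.

How far has each bond come? C1-C6 has made 42% of its change in bond order, and H1-O5 has made 29% of its change in bond order. C1-H1 has made 78% of its change in bond order. At the transition state, C1-H1 is further along than C1-C6, and at the transition state, C1-H1 is further along than H1-O5. The three forming and breaking bonds have made 49% of their change in bond order on average at the transition state, with a synchronicity of 0.71 at the transition state. Along the path the bonds change in one stage.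

That leaves the look of the structure as a whole: the blind forecast that the transition state would be central holds: this is a central transition state.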